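A: In `CC(C)/[CH:4]=[CH:7]/[CH2:3][SiH:6](C)C` the silicon Si6 carries a hydrogen and two methyl groups and stands on the methylene carbon C3. C3 is bonded to C7, and C7 is joined by a double bond to C4, which carries an isopropyl group. The product is `CC(C)[C@@H:4]([CH:7]=[CH2:3])[SiH:6](C)C`: Si6 keeps its hydrogen and both methyl groups, and it now stands on C4 beside the isopropyl group, while C7 and C3 make up a vinyl group.

B: So what has to change?

A: Si6-C4 forms and Si6-C3 breaks. C3-C7 rises to a double bond, and C7-C4 drops to a single bond. The step drawn here, read from left to right, is a 1,3-silyl shift of an allylsilane.

B: C4 holds an isopropyl group and C3 holds two hydrogens. Does that difference show at the saddle point, in the distances to silicon?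

A: In the optimised structure, Si6-C4 at the transition state, 2.35 Å, and Si6-C3, 2.34 Å, are about the same.

B: And at the two ends of the path?

A: The two ends have Si6-C3 measuring 1.90 Å at the reactant end of the path and Si6-C4 measuring 1.92 Å at the product end of the path.

B: Do matching distances mean matching progress? How far has each bond come?

A: Bond orders are Wiberg bond orders in the IAO basis and charges are IAO charges, at B3LYP-D3(BJ)/def2-SVP. The saddle point has a bond order of 0.26 for Si6-C4 at the transition state and a bond order of 0.24 for Si6-C3. Si6-C4 stands at 29% of its change in bond order, and Si6-C3 stands at 75% of its change in bond order. Si6-C3 is further along than Si6-C4 at the transition state.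

B: What about the carbon frame that links C3 and C4 through C7?

A: That frame shows a bond order of 1.27 for C3-C7 at the transition state and a bond order of 1.31 for C7-C4.

B: Where does this place the saddle point overall?

A: On average the two forming and breaking bonds stand at 52% of their change in bond order, and the calculation adds a synchronicity of 0.55 at the transition state. The saddle point is central, and the path has a single stage.

B: Silicon is in transit between two carbons. What charge does it carry there, and what happens at the carbon receiving it?

A: For silicon, the two points are Si6 with a charge of 0.96 e at the reactant end of the path and Si6 with a charge of 1.05 e at the transition state. The receiving carbon appears as C4 with a charge of -0.15 e at the reactant end of the path and C4 with a charge of -0.27 e at the transition state.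

B: How high is the climb, and where does the step end?

A: Energies are given in enthalpy at PBE0-D3(BJ)/def2-TZVP//B3LYP-D3(BJ)/def2-SVP in the gas phase, unless something else is named, and a barrier is counted from the minimum at the reactant end of the path. The calculation gives a barrier of 45.0 kcal/mol in enthalpy above the minimum at the reactant end of the path at PBE0-D3(BJ)/def2-TZVP//B3LYP-D3(BJ)/def2-SVP in the gas phase. The step closes with a 4.2 kcal/mol reaction energy in enthalpy between the minima at the two ends of the path at PBE0-D3(BJ)/def2-TZVP//B3LYP-D3(BJ)/def2-SVP in the gas phase.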